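`C/[C:5](=[N:6]\O)[C@H:8](N)[CH:1]=O`

Student: I have one saddle point for this rearrangement; how far does its barrier depend on the level at which I evaluate it?

Tutor: Begin with the ring in which the bonds change. At the saddle point the reacting atoms C1, N6, C5 and C8 form a ring of four atoms. Now read the step from the structures. The reactant is `C/[C:5](=[N:6]\O)[C@H:8](N)[CH:1]=O`. Here C8 carries the amino group, the formyl carbon C1, and C5, and C5 is doubly bonded to N6, the nitrogen that bears the hydroxyl group. The product is `C/[C:5]([N:6](O)[CH:1]=O)=[CH:8]\N`. The formyl group has left C8 and now stands on N6. In bonds, C8-C1 breaks and C1-N6 forms. Around them, C8-C5 rises to a double bond, and C5-N6 drops to a single bond. The formyl group thus migrates across the C8, C5, N6 chain, while the double bond moves over by one position.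

The saddle point and the minima on both sides of it were optimised at B3LYP-D3(BJ)/def2-SVP. Every other level is a single point on those same structures. A word on convention before any energy: unless something else is named, an energy here is an electronic energy at B3LYP-D3(BJ)/def2-SVP in the gas phase, and a barrier is counted from the minimum at the reactant end of the path.

What is open, then? What does the barrier do when the dispersion term is left out and the basis set is kept? What does it do at each of the two levels with the other basis set? How high is the barrier at each of the four?

Take the shifts in that order. With the dispersion term removed, going from B3LYP-D3(BJ)/def2-SVP to B3LYP/def2-SVP//B3LYP-D3(BJ)/def2-SVP, in electronic energy in the gas phase, moves the barrier, counted from the minimum at the reactant end of the path, by 0.3 kcal/mol, which counts as about the same. For the next level, the single points say that going from B3LYP-D3(BJ)/def2-SVP to M06-2X/def2-TZVP//B3LYP-D3(BJ)/def2-SVP, in electronic energy in the gas phase, raises the barrier, counted from the minimum at the reactant end of the path, by 3.9 kcal/mol. For the remaining one, going from B3LYP-D3(BJ)/def2-SVP to ωB97M-V/def2-TZVP//B3LYP-D3(BJ)/def2-SVP, in electronic energy in the gas phase, raises the barrier, counted from the minimum at the reactant end of the path, by 4.2 kcal/mol.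

Now the barriers themselves, in the same order of levels: with the saddle point and the minima on both sides kept as optimised at B3LYP-D3(BJ)/def2-SVP, the barrier in electronic energy above the minimum at the reactant end of the path in the gas phase comes to 50.0 kcal/mol at B3LYP-D3(BJ)/def2-SVP, 49.7 kcal/mol at B3LYP/def2-SVP, 53.9 kcal/mol at M06-2X/def2-TZVP and 54.2 kcal/mol at ωB97M-V/def2-TZVP.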